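A: The bonds that change are laid out in `O=[S:7]1(=O)[CH2:4][C:8](c2ccccc2)=[C:9](c2ncco2)[CH2:6]1>>O=[S:7]=O.c1ccc([C:8](=[CH2:4])[C:9](c2ncco2)=[CH2:6])cc1`. C4-S7 breaks and C6-S7 breaks, and the sulfur leaves with its two oxygens. C4-C8 rises to a double bond, C9-C6 rises to a double bond, and C8-C9 drops to a single bond. The five-membered ring of the left side is gone on the right. The phenyl group stands on C8 and the oxazolyl group on C9.

B: What name does the step carry?

A: The step drawn here, read from left to right, is a cheletropic loss of sulfur dioxide from a 3-sulfolene to a diene.

B: Where does the saddle point come from?

A: The saddle point and the minima on both sides were optimised at B3LYP-D3(BJ)/def2-SVP; every other level here is a single point on those structures.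

B: What is open, then? How high is the barrier at that level? How far does the number differ at each of the other levels? And what is the reaction energy at each?

A: First the convention. Unless something else is named, an energy here is an electronic energy at B3LYP-D3(BJ)/def2-SVP in the gas phase, and a barrier is counted from the reactant at its lowest located minimum.

B: Start with the shifts, before any barrier. What happens with the functional kept and the basis set swapped?

A: Going from B3LYP-D3(BJ)/def2-SVP to B3LYP-D3(BJ)/6-31G(d)//B3LYP-D3(BJ)/def2-SVP, in electronic energy in the gas phase, raises the barrier, counted from the reactant at its lowest located minimum, by 3.6 kcal/mol.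

B: And the next functional, with its two basis sets?

A: Going from B3LYP-D3(BJ)/def2-SVP to ωB97X-D/def2-SVP//B3LYP-D3(BJ)/def2-SVP, in electronic energy in the gas phase, raises the barrier, counted from the reactant at its lowest located minimum, by 9.7 kcal/mol. With its other basis set, going from B3LYP-D3(BJ)/def2-SVP to ωB97X-D/6-311+G(d,p)//B3LYP-D3(BJ)/def2-SVP, in electronic energy in the gas phase, raises the barrier, counted from the reactant at its lowest located minimum, by 11.0 kcal/mol.

B: Two functionals remain, and they share one basis set. What do they do?

A: Going from B3LYP-D3(BJ)/def2-SVP to M06-2X/def2-TZVP//B3LYP-D3(BJ)/def2-SVP, in electronic energy in the gas phase, raises the barrier, counted from the reactant at its lowest located minimum, by 13.7 kcal/mol. Then, going from B3LYP-D3(BJ)/def2-SVP to PBE0-D3(BJ)/def2-TZVP//B3LYP-D3(BJ)/def2-SVP, in electronic energy in the gas phase, raises the barrier, counted from the reactant at its lowest located minimum, by 14.5 kcal/mol.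

B: Now the barriers themselves, in that order, beginning with the level of the geometry.

A: The calculation gives a 21.0 kcal/mol barrier in electronic energy above the reactant at its lowest located minimum at B3LYP-D3(BJ)/def2-SVP in the gas phase as the reference. Next in line stands a 24.5 kcal/mol barrier in electronic energy above the reactant at its lowest located minimum at B3LYP-D3(BJ)/6-31G(d)//B3LYP-D3(BJ)/def2-SVP in the gas phase. The following pair of entries shows a 30.6 kcal/mol barrier in electronic energy above the reactant at its lowest located minimum at ωB97X-D/def2-SVP//B3LYP-D3(BJ)/def2-SVP in the gas phase and a 31.9 kcal/mol barrier in electronic energy above the reactant at its lowest located minimum at ωB97X-D/6-311+G(d,p)//B3LYP-D3(BJ)/def2-SVP in the gas phase. The saddle point then carries a 34.7 kcal/mol barrier in electronic energy above the reactant at its lowest located minimum at M06-2X/def2-TZVP//B3LYP-D3(BJ)/def2-SVP in the gas phase and a 35.5 kcal/mol barrier in electronic energy above the reactant at its lowest located minimum at PBE0-D3(BJ)/def2-TZVP//B3LYP-D3(BJ)/def2-SVP in the gas phase.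

B: And the two sides of the step, sulfur dioxide and the diene against the ring, in the same order?

A: The reference entry for the step is a 10.6 kcal/mol reaction energy in electronic energy between the separate, relaxed molecules of the two sides at B3LYP-D3(BJ)/def2-SVP in the gas phase, and next stand a 14.5 kcal/mol reaction energy in electronic energy between the separate, relaxed molecules of the two sides at B3LYP-D3(BJ)/6-31G(d)//B3LYP-D3(BJ)/def2-SVP in the gas phase and a 14.3 kcal/mol reaction energy in electronic energy between the separate, relaxed molecules of the two sides at ωB97X-D/def2-SVP//B3LYP-D3(BJ)/def2-SVP in the gas phase. The remaining three entries are a 14.5 kcal/mol reaction energy in electronic energy between the separate, relaxed molecules of the two sides at ωB97X-D/6-311+G(d,p)//B3LYP-D3(BJ)/def2-SVP in the gas phase, an 18.5 kcal/mol reaction energy in electronic energy between the separate, relaxed molecules of the two sides at M06-2X/def2-TZVP//B3LYP-D3(BJ)/def2-SVP in the gas phase and a 28.1 kcal/mol reaction energy in electronic energy between the separate, relaxed molecules of the two sides at PBE0-D3(BJ)/def2-TZVP//B3LYP-D3(BJ)/def2-SVP in the gas phase.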